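Question: for the step `C[N+:2](C)([C@H:9](C(N)=O)[CH3:3])[O-:4]>>NC(=O)[CH:9]=[CH2:3].C[N:2](C)[OH:4]`, which bonds change between which atoms, and how high is its barrier?

Two methyl groups, O4 and C9 sit on N2 in `C[N+:2](C)([C@H:9](C(N)=O)[CH3:3])[O-:4]`, and next to N2 stands C9, which bears one hydrogen, the carboxamide group and the methyl carbon C3. The step drawn here, read from left to right, is a Cope elimination.

The reactant is one molecule, overall neutral, with two formal charges on neighbouring atoms: N2 has a formal plus charge, and O4, bonded to N2 alone, has a formal minus charge. C9 is a stereocentre as drawn. C3 carries three hydrogens, and H3 is the one of them that changes its partner. The acceptor of H3 is O4, in the same molecule, and no second reactant takes part.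

Four bonds are involved in this step. The H3-C3 bond breaks and the H3-O4 bond forms, which carries H3 from carbon to oxygen. The C9-N2 bond breaks, and this cuts the molecule into two products. The C3-C9 bond rises to a double bond. The carboxamide group and the two methyl groups on N2 stay as drawn.

New in the products are the carbon-carbon double bond of acrylamide `[CH2:3]=[CH:9]C(N)=O`, where C3 is now a methylene end and C9 is a stereocentre no longer, and the hydroxyl group of the hydroxylamine `C[N:2](C)[OH:4]`, where N2 has no formal charge, and O4 bears the former H3 and no formal charge.

Counted from the reactant at its lowest located minimum; in this class one molecule passes through the saddle point; all at B3LYP-D3(BJ)/def2-SVP in the gas phase, the geometries and harmonic frequencies too. Added here is the change in zero-point energy, the energy that a molecule's vibrations keep even at absolute zero. The barrier goes from 22.4 kcal/mol in electronic energy to 18.0 kcal/mol with zero-point energy: by -4.4 kcal/mol. In the 63 reactions counted for this class the median correction is -4.3 kcal/mol, four in five from -4.8 kcal/mol to -3.5 kcal/mol. A margin of 0.8 kcal/mol around the electronic barrier less 4.3 kcal/mol took in at least four in five of these reactions: keep it for a further reaction. Here: 18.1 kcal/mol with the median correction, 18.0 kcal/mol by the calculation: 0.1 kcal/mol apart, inside the margin. With the geometries unchanged, a better level, ωB97M-V/def2-TZVP, gives this step an electronic barrier of 31.5 kcal/mol.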